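Student: If I quote a barrier for this step, how far does the number depend on the level it is quoted at?

Tutor: Let us start with what the drawn structures show. In `C[CH2:2]C` the reacting carbon C2 carries two methyl groups and the hydrogen H2. In `N[O:8][CH:3]=O` the carbon C3 belongs to a formyl group: it is double-bonded to one oxygen and single-bonded to O8, and O8 in turn carries an amino group. The products are `C[CH:2](C)[CH:3]=O` and `N[OH:8]`. Reading one side against the other, four bonds change. C2-H2 breaks and C3-O8 breaks, while C2-C3 forms and H2-O8 forms. The formyl group ends up on C2, and H2 ends up on O8, beside the amino group. At the saddle point the reacting atoms C2, C3, O8 and H2 form a ring of four atoms.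

Now to the bookkeeping that any energy needs. Here the level is B3LYP-D3(BJ)/def2-SVP in the gas phase and the energies are given in electronic energy, unless something else is named; a barrier is counted from the separated molecules. The saddle point and the minima on both sides were optimised at that level alone, and every other level is a single point on those same geometries.

That leaves your question in two parts. What does going to each of the other two levels do to the barrier? And how high is the barrier at each of the three?

The shifts come ahead of the heights. For the one level, in electronic energy in the gas phase, the change from B3LYP-D3(BJ)/def2-SVP to M06-2X/def2-TZVP//B3LYP-D3(BJ)/def2-SVP raises the barrier, counted from the separated molecules, by 4.5 kcal/mol. For the other, in electronic energy in the gas phase, the change from B3LYP-D3(BJ)/def2-SVP to ωB97M-V/def2-TZVP//B3LYP-D3(BJ)/def2-SVP raises the barrier, counted from the separated molecules, by 4.5 kcal/mol.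

Then the heights themselves, in the same order of levels: with the saddle point and the minima on both sides kept as optimised at B3LYP-D3(BJ)/def2-SVP, the barrier in electronic energy above the separated molecules in the gas phase comes to 71.7 kcal/mol at B3LYP-D3(BJ)/def2-SVP, 76.2 kcal/mol at M06-2X/def2-TZVP and 76.1 kcal/mol at ωB97M-V/def2-TZVP.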